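Start with the groups at the reacting atoms in `O[C:8](O)=[O:9].C/[CH:5]=[CH:2]\N>>C[C@H:5]1[O:9][C:8](O)(O)[C@H:2]1N`: C8 carries two hydroxyl groups and a double bond to O9, C2 carries an amino group, and C5, double-bonded to C2, carries a methyl group. A carbon-carbon bond forms, a carbon-oxygen bond forms, a carbon-carbon double bond becomes a single bond and a carbon-oxygen double bond becomes a single bond: this pattern the step shares with the other members of its class, steps that start from two molecules, all from a public data set, all recomputed alike. In the steps of one class the same bonds change and the same ones share an atom; the members have at most 10 non-hydrogen atoms.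

One partner is carbonic acid, `[O:9]=[C:8](O)O`, with C8 as its only carbon and O9 as its carbonyl oxygen. The other is a small amino alkene, `C/[CH:5]=[CH:2]\N`: a chain of three carbons with the nitrogen on one end of the double bond and the methyl carbon on the other, the two drawn cis across it. C2 and C5 each bear one hydrogen as well. Two molecules go in, one comes out. C2-C8 forms, joining the nitrogen-bearing alkene carbon to the carbon of the acid. C5-O9 forms, joining the methyl-bearing alkene carbon to the carbonyl oxygen. C2-C5 drops to a single bond, and C8-O9 drops to a single bond. At the saddle point the reacting atoms C2, C5, O9 and C8 form a ring of four atoms. The product, `C[C@H:5]1[O:9][C:8](O)(O)[C@H:2]1N`, is an oxetane, with two hydroxyl groups on C8, the amino group on C2 and the methyl group on C5.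

Geometries from B3LYP-D3(BJ)/def2-SVP; on them electronic energies in the gas phase, barriers from the separated molecules. Between B3LYP-D3(BJ)/def2-SVP and ωB97M-V/def2-TZVP this step's barrier moves by +0.9 kcal/mol: from 63.1 kcal/mol to 64.0 kcal/mol. Eight of ten of the 193 steps of its class computed alike show a move between -0.5 kcal/mol and +3.1 kcal/mol, with a median of +1.0 kcal/mol: this step lies inside that span. The class moves by +1.0 kcal/mol in the median, by less than its allowance; on a single step the median may help or not; for a next step computed alike expect the barrier at ωB97M-V/def2-TZVP within 2.1 kcal/mol of its barrier at B3LYP-D3(BJ)/def2-SVP plus the class's median: of the steps counted, eight of ten or more bear that out. Two distances for this step: 0.9 kcal/mol between its barriers at B3LYP-D3(BJ)/def2-SVP and at ωB97M-V/def2-TZVP as they stand, 0.1 kcal/mol once the median is added (64.1 kcal/mol): the latter is within the allowance. This step belongs to the 193 steps counted.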